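Both reactions start from the same ring of five carbons and one sulfur, and the atoms carry the same labels in each. Take the 3-methoxyphenyl member and read it from left to right: `COc1cccc([C:1]2=[CH:5][CH2:4][S:7][CH:6]=[CH:9]2)c1>>COc1cccc(/[C:1]([CH:5]=[CH2:4])=[CH:9]/[CH:6]=[S:7])c1`. What do you see happen? S7-C4 breaks, the ring opens, and you are left with an open chain. Now follow the double bonds. C4-C5 rises to a double bond, and so do S7-C6 and C1-C9. C1-C5 drops to a single bond, and C9-C6 drops to a single bond as well. Now the hydrogen member: `[CH:1]1=[CH:5][CH2:4][S:7][CH:6]=[CH:9]1>>[CH:1](/[CH:5]=[CH2:4])=[CH:9]/[CH:6]=[S:7]`. The same bond breaks here, and the drawn changes are the same.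

So what is the one change? It is the group on C1, a hydrogen in one reaction and a 3-methoxyphenyl group in the other. Where does it sit? C1 is neither end of the breaking bond. In the ring, C5 stands between C1 and C4, while C9 and C6 stand between C1 and S7. Yet C1 is part of two bonds whose drawn order changes, C1-C5 and C1-C9.

That leaves you with three questions. What does a group in this position do to the barrier? What does the breaking bond look like at each transition state? And where does each reaction end?

Before any energy, one convention: read every energy as electronic energy at ωB97M-V/def2-TZVP on geometries from B3LYP-D3(BJ)/def2-SVP in the gas phase unless the sentence names something else, and every barrier as measured from the reactant at its lowest located minimum. Now take the barrier: going from the hydrogen member to the 3-methoxyphenyl member lowers the barrier in electronic energy above the reactant at its lowest located minimum at ωB97M-V/def2-TZVP//B3LYP-D3(BJ)/def2-SVP in the gas phase by 1.2 kcal/mol, from 31.9 kcal/mol to 30.7 kcal/mol.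

Turn to the transition states and begin with the one bond that breaks. How long has S7-C4 become? In the calculation, S7-C4 at the transition state of the hydrogen member, 2.62 Å, and that bond at the transition state of the 3-methoxyphenyl member, 2.62 Å, are about the same. Take that as the finding for this bond.

Next, a note on the scale used for bond changes: the bond orders are of Wiberg's kind, in the IAO basis, at B3LYP-D3(BJ)/def2-SVP. Where on the path does each transition state stand? The transition state is late in both members.

What about the end of the step, the open chain set against the ring? Here, the reaction energy in electronic energy between the reactant and the product, each at its lowest located minimum at ωB97M-V/def2-TZVP//B3LYP-D3(BJ)/def2-SVP in the gas phase for the hydrogen member, 18.2 kcal/mol, is lower than that for the 3-methoxyphenyl member, 19.4 kcal/mol.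

One last check: does the barrier depend on the method? Set this pair beside the one you met above: the barrier in electronic energy above the reactant at its lowest located minimum at B3LYP-D3(BJ)/def2-SVP in the gas phase for the 3-methoxyphenyl member, 22.5 kcal/mol, is lower than that for the hydrogen member, 24.1 kcal/mol.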